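Notes to self, starting from the drawings. The diene is `COC/[CH:4]=[CH:2]/[CH:3]=[CH2:9]`. C9 and C3 share one double bond, C2 and C4 the other, and C3-C2 is the single bond between them. C9 is a bare methylene end. C4 carries the methoxymethyl arm, which is a methylene, then the ether oxygen, then a methyl group. The arm and C3 are drawn trans across the C2-C4 double bond. C2 and C3 carry hydrogen and nothing else. The dienophile is `N#C/[CH:5]=[CH:1]\C#N`: one double bond, C5-C1, with a cyano group on C5 and a cyano group on C1, both drawn on the same side. The two ends of the dienophile look alike, and the two ends of the diene do not.

Now the fork. Joining the ends closes a six-membered ring, with C9 going to C5 and C4 going to C1. The whole change is `COC/[CH:4]=[CH:2]/[CH:3]=[CH2:9].N#C/[CH:5]=[CH:1]\C#N>>COC[C@H:4]1[CH:2]=[CH:3][CH2:9][C@H:5](C#N)[C@@H:1]1C#N`. Two bonds form, C9-C5 and C4-C1. C3-C2 rises to a double bond, and C9-C3, C2-C4 and C5-C1 each drop to a single bond. Both paths change exactly these bonds, and in both the reacting atoms form a ring of six atoms at the transition state. They go by different names, exo and endo. The exo path ends at `COC[C@H:4]1[CH:2]=[CH:3][CH2:9][C@H:5](C#N)[C@@H:1]1C#N` and the endo path at `COC[C@@H:4]1[CH:2]=[CH:3][CH2:9][C@H:5](C#N)[C@@H:1]1C#N`. Comparing the two drawings, the one difference is the configuration at C4.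

The forecaster reasoned that on the endo path the cyano carbons would overlap with the middle carbons of the diene. It thought that this overlap would be stabilising. It also thought that the polar cyano groups would help electrostatically on that path. A cost was expected as well: the methoxymethyl arm on C4 would come close to the cyano group on C1. The forecaster judged that this contact would be mildly unfavourable, since it pictured cyano groups as slim and linear. The forecaster thought that the exo path would be a little more relaxed, and that nothing there would compensate for the lost overlap. The forecaster expected that the endo path would have the lower barrier, and it guessed a figure for the gap between the two.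

Unless something else is named, an energy here is an electronic energy at ωB97M-V/def2-TZVP on geometries from B3LYP-D3(BJ)/def2-SVP in the gas phase, and a barrier is counted from the separated molecules. The order of the two barriers: the blind forecast that the endo path would have the lower barrier holds: the barrier in electronic energy above the separated molecules at ωB97M-V/def2-TZVP//B3LYP-D3(BJ)/def2-SVP in the gas phase on the exo path, 14.2 kcal/mol, is higher than that on the endo path, 13.1 kcal/mol. The blind forecast of 1.0 kcal/mol for the gap by which the endo path would lie below the other, both barriers taken in electronic energy above the separated molecules at ωB97M-V/def2-TZVP//B3LYP-D3(BJ)/def2-SVP in the gas phase, came out 0.1 kcal/mol too small, which counts as a hit.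

Side by side, the barrier in electronic energy above the separated molecules at ωB97M-V/def2-TZVP//B3LYP-D3(BJ)/def2-SVP in the gas phase of the endo path lies 1.1 kcal/mol below that of the exo path. The endo path is favoured over the exo path, of the paths computed.

Next, the saddle points themselves: where does each one stand on its path, and how far have the new bonds come? By bond order is meant the Wiberg bond order in the IAO basis, by charge the IAO charge, at B3LYP-D3(BJ)/def2-SVP. Looking along the two paths, the transition state is early in both paths. The diene ends are unlike as drawn, a bare methylene at C9 and the carbon bearing the arm at C4, so the two new bonds deserve a direct look. For the exo path, at the exo transition state, C9-C5 and C4-C1 are about equally far along. Setting the two saddle points next to each other, the two paths are about the same in the mean share of their change in bond order that the two forming bonds have made, the charge on C9, the charge on C4, the charge on C5, the charge on C1 and the synchronicity, all at the transition state.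

That leaves the far side of each path, the two products with their one difference at C4. For the whole change, the reaction energy in electronic energy between the separate, relaxed molecules of the two sides at ωB97M-V/def2-TZVP//B3LYP-D3(BJ)/def2-SVP in the gas phase on the exo path, -50.8 kcal/mol, and that on the endo path, -50.9 kcal/mol, are about the same. One more look at the barriers, this time with the method that supplied the geometries. There, the barrier in electronic energy above the separated molecules at B3LYP-D3(BJ)/def2-SVP in the gas phase on the exo path, 7.9 kcal/mol, and that on the endo path, 7.2 kcal/mol, are about the same.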